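Start with the ring of `CC[C@H:7]1[C:6](=O)[CH:4]=[C:8]1c1ccccc1`. C6 carries the carbonyl oxygen, C7 carries an ethyl group and a hydrogen, C8 carries a phenyl group, and C4 carries a hydrogen. C4 and C8 share the ring double bond. Now read the step: `CC[C@H:7]1[C:6](=O)[CH:4]=[C:8]1c1ccccc1>>CC/[CH:7]=[C:8](/c1ccccc1)[CH:4]=[C:6]=O`. The step drawn here, read from left to right, is an electrocyclic ring opening of a cyclobutenone to a vinylketene. C6-C7 breaks, C6-C4 rises to a double bond, C8-C7 rises to a double bond, and C4-C8 drops to a single bond.

What would you guess from these structures alone? The forecaster reasoned that losing the four-membered ring would drive the opening. It expected a conjugated system running from the new alkene through C8 into the ketene to help as well. The forecaster argued that a sigma bond traded for a pi bond would cost energy, and that the ketene pi bond would be weak. The phenyl group on C8 should lower the product energy through conjugation. The forecaster judged that the ethyl group cis to the ketene arm would cost energy. The forecaster concluded that the product would lie slightly above the reactant. For the barrier, the forecaster expected help from the carbonyl oxygen lone pair and the incipient ketene. The ethyl group on C7 should weaken the breaking bond slightly, and the phenyl group should stabilise the developing conjugation. Inward rotation of the ethyl group would add a penalty.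

What follows is electronic energy at ωB97M-V/def2-TZVP on geometries from B3LYP-D3(BJ)/def2-SVP in the gas phase wherever nothing else is named, with each barrier counted from the reactant at its lowest located minimum. How high is the saddle point? The calculation gives a barrier of 31.3 kcal/mol in electronic energy above the reactant at its lowest located minimum at ωB97M-V/def2-TZVP//B3LYP-D3(BJ)/def2-SVP in the gas phase. On the height of that climb, the blind forecast of 30.0 kcal/mol for the barrier in electronic energy above the reactant at its lowest located minimum at ωB97M-V/def2-TZVP//B3LYP-D3(BJ)/def2-SVP in the gas phase was 1.3 kcal/mol too low, which counts as a hit.

But which kind of energy do you mean? Take in vibrational zero-point energy and you have a barrier of 29.5 kcal/mol in electronic energy with zero-point energy above the reactant at its lowest located minimum at ωB97M-V/def2-TZVP//B3LYP-D3(BJ)/def2-SVP in the gas phase. Move to enthalpy and you find a barrier of 29.5 kcal/mol in enthalpy above the reactant at its lowest located minimum at ωB97M-V/def2-TZVP//B3LYP-D3(BJ)/def2-SVP in the gas phase. Move on to free energy and the calculation has a barrier of 29.6 kcal/mol in free energy (harmonic, 1 atm) above the reactant at its lowest located minimum at ωB97M-V/def2-TZVP//B3LYP-D3(BJ)/def2-SVP in the gas phase. Going from electronic energy to free energy (harmonic, 1 atm) at B3LYP-D3(BJ)/def2-SVP in the gas phase lowers the barrier, counted from the reactant at its lowest located minimum, by 1.7 kcal/mol.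

What about the soft vibrations? The treatment of low modes after Grimme gives each vibration an entropy between that of a harmonic oscillator and that of a free rotor, closer to the rotor the softer the vibration, while zero-point energy and enthalpy stay harmonic. With that treatment you get a barrier of 29.5 kcal/mol in free energy (low modes after Grimme, 1 atm) above the reactant at its lowest located minimum at ωB97M-V/def2-TZVP//B3LYP-D3(BJ)/def2-SVP in the gas phase. Now change the standard state. The harmonic treatment then stands at a barrier of 29.6 kcal/mol in free energy (harmonic, 1 M) above the reactant at its lowest located minimum at ωB97M-V/def2-TZVP//B3LYP-D3(BJ)/def2-SVP in the gas phase. The Grimme treatment stands at a barrier of 29.5 kcal/mol in free energy (low modes after Grimme, 1 M) above the reactant at its lowest located minimum at ωB97M-V/def2-TZVP//B3LYP-D3(BJ)/def2-SVP in the gas phase.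

From where do you count? So far every count has started at the reactant at its lowest located minimum. The minimum at the reactant end of the path is a starting point of its own. From there you read a barrier of 29.9 kcal/mol in electronic energy above the minimum at the reactant end of the path at ωB97M-V/def2-TZVP//B3LYP-D3(BJ)/def2-SVP in the gas phase.

Where does the step lead? The path has a 1.6 kcal/mol reaction energy in electronic energy between the minima at the two ends of the path at ωB97M-V/def2-TZVP//B3LYP-D3(BJ)/def2-SVP in the gas phase. Its two ends also show a 0.9 kcal/mol reaction energy in electronic energy between the minima at the two ends of the path at B3LYP-D3(BJ)/def2-SVP in the gas phase. The step carries a 3.1 kcal/mol reaction energy in electronic energy between the separate, relaxed molecules of the two sides at ωB97M-V/def2-TZVP//B3LYP-D3(BJ)/def2-SVP in the gas phase. The blind forecast of 5.0 kcal/mol for the reaction energy in electronic energy between the separate, relaxed molecules of the two sides at ωB97M-V/def2-TZVP//B3LYP-D3(BJ)/def2-SVP in the gas phase was 1.9 kcal/mol too high, which counts as a hit.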